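`C/[CH:3]=[CH:9]/[CH:4]=[CH2:5].O=C1N(C2CC2)C(=O)[CH:8]=[CH:1]1`

One position changes in this series: the group on C3 of the diene, where methyl, trifluoromethyl, bromo and chloro are tried, in `C=C/C=C/C`, `C=C/C=C/C(F)(F)F`, `C=C/C=C/Br` and `C=C/C=C/Cl`. A careful reader begins by asking what stays fixed, and a good deal does. Each diene meets the same partner, `O=C1[CH:1]=[CH:8]C(=O)N1C1CC1`, a five-membered ring with a cyclopropyl group on its nitrogen and the double bond C1-C8 in the ring. Written out for the methyl member, the step is `C/[CH:3]=[CH:9]/[CH:4]=[CH2:5].O=C1N(C2CC2)C(=O)[CH:8]=[CH:1]1>>C[C@H:3]1[CH:9]=[CH:4][CH2:5][C@@H:1]2C(=O)N(C3CC3)C(=O)[C@H:8]12`.

What has to happen can be read off the drawing. Two bonds form, C5-C1 and C3-C8. In the same step C4-C9 rises to a double bond, while C5-C4, C9-C3 and C1-C8 each drop to a single bond. In every member the reacting atoms form a ring of six atoms at the transition state.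

Where, then, does the change sit? It sits directly on a reacting atom: C3 is a terminus of the diene and takes the new bond C3-C8. The other terminus, C5, is a methylene end in all four. As drawn, the members fall into two pairs. The methyl and trifluoromethyl members have a carbon attached to C3, and the bromo and chloro members have a halogen atom there.

The first thing to establish is how high the climb is, and that requires a stated convention. What follows is electronic energy at ωB97M-V/def2-TZVP on geometries from B3LYP-D3(BJ)/def2-SVP in the gas phase wherever nothing else is named, with each barrier counted from the separated molecules. Each member's transition state is the exo one; the endo paths are not compared here. For the four dienes with their one partner, in rising order of the barrier in electronic energy above the separated molecules at ωB97M-V/def2-TZVP//B3LYP-D3(BJ)/def2-SVP in the gas phase: the methyl member, 13.3 kcal/mol; the bromo member, 16.0 kcal/mol, and the chloro member, 16.0 kcal/mol, about the same; the trifluoromethyl member, 17.8 kcal/mol. How wide is that spread, and does a second method give the same width? The calculation puts it at a range of 4.5 kcal/mol between the lowest and the highest value of the barrier in electronic energy above the separated molecules at ωB97M-V/def2-TZVP//B3LYP-D3(BJ)/def2-SVP in the gas phase in the series. Beside it stands a range of 4.2 kcal/mol between the lowest and the highest value of the barrier in electronic energy above the separated molecules at B3LYP-D3(BJ)/def2-SVP in the gas phase in the series.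

Next, what do the saddle points look like? Charges are IAO charges and bond orders are Wiberg bond orders in the IAO basis, at B3LYP-D3(BJ)/def2-SVP. The transition state is early in all four members, and on average the two forming bonds stand at 33% of their change in bond order at the transition state of the methyl member. Does the forming bond at the substituted carbon differ between the pairs? In the pair with carbon on C3, the optimised structures have a C3-C8 distance of 2.37 Å and a C3-C8 distance of 2.35 Å at the transition state of the trifluoromethyl member. In the halogen pair they have a C3-C8 distance of 2.36 Å at the transition state of the bromo member and a C3-C8 distance of 2.35 Å at the transition state of the chloro member. How evenly do the two new bonds change? The pair with carbon on C3 comes out with a synchronicity of 0.89 at the transition state of the methyl member and a synchronicity of 0.92 at the transition state of the trifluoromethyl member. The halogen pair comes out with a synchronicity of 0.88 at the transition state of the bromo member and a synchronicity of 0.88 at the transition state of the chloro member.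

Charges come next, atom by atom. C8 is the carbon of the partner that meets C3. The pair with carbon on C3 has a charge of -0.21 e on C8 at the transition state of the methyl member and a charge of -0.18 e on C8 at the transition state of the trifluoromethyl member, and the halogen pair has a charge of -0.20 e on C8 at the transition state of the bromo member and a charge of -0.20 e on C8 at the transition state of the chloro member. The atom that bears the varied group is the one still to be examined. On that atom, in rising order of the charge on C3 at the transition state: the bromo member, -0.17 e, and the trifluoromethyl member, -0.17 e, about the same; the chloro member, -0.12 e; the methyl member, -0.06 e. Does the charge on C3 go along with the barrier here?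

Among the four members, in every pair that differs in both, the lower barrier in electronic energy above the separated molecules at ωB97M-V/def2-TZVP//B3LYP-D3(BJ)/def2-SVP in the gas phase goes with the less negative charge on C3 at the transition state; in one further pair the barrier differs though that charge does not.

One further quantity needs checking, the reaction energy of the step as a whole. For the four reactions, in rising order of the reaction energy in electronic energy between the separate, relaxed molecules of the two sides at ωB97M-V/def2-TZVP//B3LYP-D3(BJ)/def2-SVP in the gas phase: the bromo member, -52.3 kcal/mol, and the trifluoromethyl member, -52.0 kcal/mol, about the same; the chloro member, -48.4 kcal/mol, and the methyl member, -47.7 kcal/mol, about the same. Does the reaction energy go along with the barrier here?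

Among the four members, in every pair that differs in both, the lower barrier in electronic energy above the separated molecules at ωB97M-V/def2-TZVP//B3LYP-D3(BJ)/def2-SVP in the gas phase goes with the higher reaction energy between the separate, relaxed molecules of the two sides; in two further pairs the barrier differs though the reaction energy does not.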